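What sits at the reacting atoms can be read off the structures as drawn: `[CH:1]#[N+:9][CH2-:3].N#C[C:4]1=[CH:2]CCC1>>N#C[C@:4]12CCC[C@H:2]1[CH2:3][N:9]=[CH:1]2`. As drawn, from left to right, this step is a 1,3-dipolar cycloaddition of a nitrile ylide to an alkene.

What does the ylide bring? In `[CH:1]#[N+:9][CH2-:3]` three heavy atoms stand in a chain, C1, N9 and C3. C1 is the terminal carbon: it bears one hydrogen and is triply bonded to N9. N9 stands in the middle, bears no hydrogen and carries the formal positive charge. C3 is the methylene end, and it carries the formal negative charge.

What does the alkene bring? `N#C[C:4]1=[CH:2]CCC1` is a five-membered carbon ring with one double bond, between C4 and C2. C4 bears the cyano group and has no hydrogen. C2 bears one hydrogen. Each of these two carbons is also bonded to a ring methylene group, and three methylene groups in a row complete the ring.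

Which atoms join? The terminal carbon of the ylide meets the carbon with the cyano group, and C1-C4 forms. The methylene end meets the carbon with the hydrogen, and C3-C2 forms. C4-C2 drops to a single bond.

What is new in the product? `N#C[C@@:4]12[CH:1]=[N:9][CH2:3][C@@H:2]1CCC2` holds a second five-membered ring, made of C1, N9, C3, C2 and C4, and it shares C4 and C2 with the old carbon ring. C4 now bears the cyano group and C1. C2 now bears its hydrogen and C3. C1 keeps its hydrogen and is doubly bonded to N9, and the product carries no formal charges.

Counted from the separated molecules: electronic energies, gas phase, geometries from B3LYP-D3(BJ)/def2-SVP throughout. Between B3LYP-D3(BJ)/def2-SVP and ωB97M-V/def2-TZVP this step's barrier moves by +2.8 kcal/mol: from 2.5 kcal/mol to 5.3 kcal/mol. Its class, 104 steps computed alike, has a median of +2.7 kcal/mol for that change, with eight of ten from +2.2 kcal/mol to +3.2 kcal/mol: this step lies inside that span. The barrier at B3LYP-D3(BJ)/def2-SVP with the class's median added came within 0.5 kcal/mol of the barrier at ωB97M-V/def2-TZVP in eight of ten or more of these steps: allow for as much on a next step of the class. This step's own sum, 5.2 kcal/mol, misses its barrier at ωB97M-V/def2-TZVP by 0.1 kcal/mol: within the allowance; with nothing added the two barriers lie 2.8 kcal/mol apart; this step is itself among the 104 steps counted.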